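`C[C:4]1=[C:5](C)[CH2:2]1.O=[C:9]=[O:6]`

Let us write the bond changes on the board. C4-C9 forms. O6-H2 forms. C2-H2 breaks. Those are the three events that the drawn structures demand, and we keep them in view while we look at the molecules themselves.

The hydrocarbon partner is `C[C:4]1=[C:5](C)[CH2:2]1`, a three-membered ring. C4 and C5 share the double bond and each carries a methyl group; C2 is the methylene corner, and H2 is one of its hydrogens. The other partner is `O=[C:9]=[O:6]`, with C9 in the middle and O6 at one end. The product is `C[C:4]1([C:9](=O)[OH:6])[C:5](C)=[CH:2]1`. In it C4 holds its methyl group and the new carboxylic acid group, and the former H2 sits on O6. The ring double bond is now drawn between C5 and C2. In the drawing, C4-C5 drops to a single bond, C5-C2 rises to a double bond, and C9-O6 drops to a single bond.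

So a carbon atom is attached at one corner of the ring and a hydrogen atom is taken from another corner, and both go to the same small molecule. What is open? Where along the path does the transition state lie? How high is it? And do the carbon-carbon bond and the transfer of H2 change together, or one after the other?

We need conventions for what comes next. For the bond orders, bond orders are Wiberg bond orders in the IAO basis. For the energies, the level is B3LYP-D3(BJ)/def2-SVP in the gas phase and the energies are given in electronic energy, unless something else is named; a barrier is counted from the complex of the two partners.

We start at the reactant end and look at three distances: from C4 to C9, from O6 to H2, and from C2 to H2. In the computed path, 2% into the stretch of the path in which the bonds change, the electronic energy at B3LYP-D3(BJ)/def2-SVP in the gas phase stands at 20.1 kcal/mol above the complex of the two partners; C4-C9 is 2.28 Å long (bond order 0.11), O6-H2 is 2.06 Å long (0.02), C2-H2 is 1.09 Å long (0.92).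

Now the question of sequence, which we put to the carbon-carbon bond and the oxygen-hydrogen bond. The bond orders give a ranking: along the path O6-H2 lags behind C4-C9. For the carbon-hydrogen bond of the ring the same comparison can be made, and along the path C2-H2 lags behind C4-C9.

Next, the position of the top. According to the calculation, the transition state comes at 70% of the stretch of the path in which the bonds change. The height of that top is what we asked for: the path itself shows a barrier in electronic energy above the complex of the two partners at B3LYP-D3(BJ)/def2-SVP in the gas phase that comes to 39.8 kcal/mol. On the same geometries, a second functional yields a barrier in electronic energy above the complex of the two partners at ωB97M-V/def2-TZVP//B3LYP-D3(BJ)/def2-SVP in the gas phase that comes to 41.5 kcal/mol.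

What remains is the product end. There we look at the same three distances again, and we ask where H2 sits and what the link from C4 to C9 has become. On that side, 99% into the stretch of the path in which the bonds change, the electronic energy at B3LYP-D3(BJ)/def2-SVP in the gas phase stands at 20.7 kcal/mol above the complex of the two partners; C4-C9 is 1.52 Å long (bond order 0.94), O6-H2 is 0.97 Å long (0.77), C2-H2 is 1.84 Å long (0.07).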